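I start with what is drawn. The reactant is `C=[N:9]/C=[C:3]1/C[C:6]1(C)[CH3:1]`. It holds a three-membered ring. C6 is a ring atom and bears two methyl groups; C1 is the carbon of one of them, and H1 sits on C1. C3 is the ring atom next to C6, and it carries a double bond that points out of the ring to a carbon bound to N9. N9 in turn is doubly bonded to a terminal methylene group. The product is `C=[NH+:9]/C=[C-:3]\C[C:6](C)=[CH2:1]`. There N9 bears the former H1 and a formal positive charge, C3 bears a formal negative charge, and the ring is gone.

Now the bonds. N9-H1 forms. C1-H1 breaks. C6-C3 breaks, which opens the ring. C6-C1 rises to a double bond. I commit to that list and move on.

What would one expect from the structures alone? The forecaster reasoned that the lone pair on nitrogen should take up the hydrogen readily. It reasoned that the hydrogen would therefore move toward nitrogen ahead of the ring opening, and that the growing positive character at nitrogen should weaken the ring bond only gradually. The rupture of the ring bond was expected to come afterwards, so the path should pass over one transition state but run in two stages. The forecaster thought the charge-separated product would make the step costly in energy, and it reasoned that the transition state should therefore be late. For the barrier, the forecaster argued that the charge separation should add to the cost of the hydrogen shift, and that ring opening and conjugation would pay back only part of it.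

Now I follow the path itself. Two conventions come in here. For every energy, what follows is electronic energy at B3LYP-D3(BJ)/def2-SVP in the gas phase wherever nothing else is named, with each barrier counted from the minimum at the reactant end of the path. For the bonds, by bond order is meant the Wiberg bond order in the IAO basis.

I pick a point in the middle of the stretch and look at three things: the ring bond, the methyl hydrogen, and its distance to nitrogen. In the calculation, 51% into the stretch of the path in which the bonds change, the electronic energy at B3LYP-D3(BJ)/def2-SVP in the gas phase stands at 58.6 kcal/mol above the minimum at the reactant end of the path; N9-H1 is 1.92 Å long (bond order 0.06), C6-C3 is 2.19 Å long (0.63), C1-H1 is 1.10 Å long (0.86).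

Next I go on toward the top and ask where H1 stands between C1 and N9. There, 80% into that stretch the energy stands at 69.4 kcal/mol; N9-H1 is 1.37 Å long (bond order 0.39), C6-C3 is 2.37 Å long (0.31), C1-H1 is 1.34 Å long (0.46).

Where is the saddle point? The computed path says that the transition state lies at 80% of the stretch of the path in which the bonds change. About its position: the blind forecast that the transition state would be late does not hold: judged by how far the bond changes have come, the transition state is central.

How do the two bonds to hydrogen relate? Along the path C1-H1 and N9-H1 change together. And the ring bond against the new bond to nitrogen? At the top, C6-C3 is further along than N9-H1 at the transition state. Turning to the sequence along the whole path, the blind forecast that N9-H1 would change before C6-C3 along the path is one that the numbers lean against: they put C6-C3 ahead, though not by enough on every measure for a firm call. The forecast that the path would run in two stages does not hold: the path has a single stage.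

What is left is the height. The climb ends in a barrier in electronic energy above the minimum at the reactant end of the path at B3LYP-D3(BJ)/def2-SVP in the gas phase that comes to 69.4 kcal/mol. A single-point energy on the same geometries yields a barrier in electronic energy above the minimum at the reactant end of the path at ωB97M-V/def2-TZVP//B3LYP-D3(BJ)/def2-SVP in the gas phase that comes to 77.8 kcal/mol. On the size of the climb, the blind forecast of 38.0 kcal/mol for the barrier in electronic energy above the minimum at the reactant end of the path at B3LYP-D3(BJ)/def2-SVP in the gas phase was 31.4 kcal/mol too low.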